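`COC(=O)[C:7]#[N+:3][S-:2].O=C(C1CC1)[CH:9]=[CH2:8]`

C7-C9 and S2-C8 are the two bonds you have to make in `COC(=O)[C:7]#[N+:3][S-:2].O=C(C1CC1)[CH:9]=[CH2:8]>>COC(=O)[C:7]1=[N:3][S:2][CH2:8][C@@H:9]1C(=O)C1CC1`. The step drawn here, read from left to right, is a 1,3-dipolar cycloaddition of a nitrile sulfide to an alkene. What are you looking at on the reactant side? The first molecule is an open chain of C7, N3 and S2. C7 is triple-bonded to N3, N3 carries a positive formal charge, and S2, bonded to N3, carries the negative one. C7 also bears a methyl ester group. The second molecule is a ketone: its carbonyl carbon holds a cyclopropyl ring on one side and an alkene on the other, with C9 as the alkene carbon next to the carbonyl and C8 as the methylene end. And on the product side? You find one molecule with no formal charges, built on a five-membered ring of C7, N3, S2, C8 and C9. Which bonds are gone? None: no pair of bonded atoms comes apart. C9-C8 drops to a single bond, and C7-N3, drawn triple in the reactant, is drawn double in the ring. What sits at the reacting atoms now? C7 bears the ester group, C8 is a methylene group bonded to S2, and C9 bears one hydrogen and the cyclopropyl carbonyl group, with its configuration drawn as a defined stereocentre.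

All energies are electronic energies in the gas phase; one set of geometries, optimised at B3LYP-D3(BJ)/def2-SVP, serves both levels; by reaction energy is meant the difference between the separate, relaxed molecules of the two sides. This step's reaction energy reads -52.8 kcal/mol at M06-2X/def2-TZVP and -58.0 kcal/mol at ωB97M-V/def2-TZVP; the shift is -5.2 kcal/mol. Over 792 counted steps of this class, the shift has a median of -6.0 kcal/mol, eight of ten from -6.6 kcal/mol to -5.3 kcal/mol; this step is among those counted and lies over that span. On a further step of the class, the class's rule gives its reaction energy at ωB97M-V/def2-TZVP as the one at M06-2X/def2-TZVP less 6.0 kcal/mol, with a margin of 0.7 kcal/mol, as far as that span reaches from the median; it is the shift's spread that the margin measures: how near either level comes to the true value is another matter. Applied to this step, the rule turns -52.8 kcal/mol into -58.8 kcal/mol (less 6.0 kcal/mol), where ωB97M-V/def2-TZVP gives -58.0 kcal/mol; the difference, 0.8 kcal/mol, is outside the margin.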